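`COC(=O)O[C:6]1=[CH:8][C@H:9](c2ccccc2)[N:2]=[N:7][CH2:5]1>>COC(=O)O[C:6](/[CH:8]=[CH:9]\c1ccccc1)=[CH2:5].[N:2]#[N:7]`

`FC(F)(F)[C:6]1=[CH:8][C@@H:9](c2ccccc2)[N:2]=[N:7][CH2:5]1>>FC(F)(F)[C:6](/[CH:8]=[CH:9]\c1ccccc1)=[CH2:5].[N:2]#[N:7]`

One class holds both reactions shown: taken from left to right as drawn, either one is a retro-Diels-Alder loss of dinitrogen from a 3,6-dihydropyridazine to a diene.

The methoxycarbonyloxy member and the trifluoromethyl member share the same core: on the left-hand side of each stands one molecule, a six-membered ring holding two neighbouring nitrogens and carrying a phenyl ring. Going round that ring, the atoms are C5, C6, C8, C9, N2 and N7, and the phenyl ring is on C9. On the right-hand side of each stand two molecules: dinitrogen, made up of N2 and N7, and an open-chain diene running C5, C6, C8, C9, with a methylene end at C5 and the phenyl ring on C9.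

The same bonds change in both reactions. C9-N2 and C5-N7 break, and with them the ring is gone. C9-C8 rises to a double bond, and C6-C5 rises to a double bond. C8-C6 drops to a single bond. N7-N2 rises to a triple bond.

The one group that is changed is the group on C6. In the methoxycarbonyloxy member it is a methoxycarbonyloxy group, joined to C6 through an oxygen; in the trifluoromethyl member it is a trifluoromethyl group, joined to C6 through its carbon. On both sides of each reaction this group is bonded directly to C6, an atom whose own bonds change, and it stands next to C5 and C8.

Two reaction energies within 1.0 kcal/mol of each other are too close to call; otherwise the more negative one is named as the lower; the same structures, those optimised in the gas phase, are used in both media; what is compared throughout is the electronic reaction energy at B3LYP-D3(BJ)/def2-SVP; either member's reaction energy is a difference between the separate, relaxed molecules of the two sides: right-hand side less left-hand side.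

Taken in the gas phase, the reaction energy is -32.3 kcal/mol in the methoxycarbonyloxy member's case and -30.5 kcal/mol in the trifluoromethyl member's; the two differ by 1.8 kcal/mol, with the methoxycarbonyloxy member the lower.

The methoxycarbonyloxy member's reaction energy in a conductor-like polarizable continuum model of acetonitrile amounts to -30.6 kcal/mol, the trifluoromethyl member's to -27.5 kcal/mol: the methoxycarbonyloxy member is lower in reaction energy by 3.1 kcal/mol.

Subtracting the methoxycarbonyloxy member's reaction energy from the trifluoromethyl member's gives the energy of a formal exchange: the trifluoromethyl member's reaction forwards, the methoxycarbonyloxy member's backwards.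

On going from the gas phase to the conductor-like model of acetonitrile the reaction energy of the methoxycarbonyloxy member shifts by +1.7 kcal/mol, the one of the trifluoromethyl member by +3.0 kcal/mol: the difference goes from +1.8 kcal/mol to +3.1 kcal/mol, a change of 1.3 kcal/mol.

From 253 reactions of this class 315 pairs were formed and counted: this change of medium shifts a reaction energy by 3.2 kcal/mol and the difference within a pair by 0.4 kcal/mol, median sizes; in eight pairs out of ten the difference changes by at most 0.8 kcal/mol; ranking is possible in the gas phase for 240 pairs: in the conductor-like model of acetonitrile the ranking comes out the same in 221, opposite in 1, too close to call in 18; this pair was itself counted.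

Looking ahead to the next pair of this class, take the difference as it stands in the gas phase and use that value in the conductor-like model of acetonitrile: eight pairs out of ten stay within 0.8 kcal/mol; the ranking is kept in 221 of 240 ranked pairs; for a single reaction energy the median shift is 3.2 kcal/mol, two times the difference's 0.4 kcal/mol or more; the counts compare one setting with the other and give no verdict on the continuum model.

For this pair the rule is off by 1.3 kcal/mol, a miss outside the 0.8 kcal/mol that covers eight pairs in ten; the ranking is the same both times: the methoxycarbonyloxy member lies lower in the gas phase and in the conductor-like model of acetonitrile.

How often such an estimate holds was counted on some computed cases of the class; for further cases it may hold less often.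

The gas-phase reaction energies are better taken from ωB97M-V/def2-TZVP, which on the same geometries gives -36.2 kcal/mol for the methoxycarbonyloxy member and -35.6 kcal/mol for the trifluoromethyl member. By those values the two reaction energies are too close to rank.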